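Let us put the drawing on the board: `c1cc2nc([C@@H:3](C)NC(=S)NCc3ccccc3)[nH]c2cc1.C1([N:4]([O:6])C(c2c1cccc2)=O)=O>>c1c(CNC(N[C:3](c2[nH]c3ccccc3n2)C)=S)cccc1.C1(c2ccccc2C([N:4]1[OH:6])=O)=O`. On the left stands the substrate, where C3 carries a methyl group, H3, a thiourea nitrogen and a benzimidazole ring. Beside it stands the phthalimide oxyl, with O6 bonded to the imide nitrogen N4. On the right, the former H3 is bonded to O6 and C3 is a carbon radical. So C3-H3 breaks and H3-O6 forms.

Read left to right, the step is a hydrogen atom transfer to the phthalimide N-oxyl radical.

What can we reason from the drawing alone? The forecaster was given the structures, the changing bonds, the method and what was asked, and no number. The forecaster reasoned that the radical on C3 would spread into the benzimidazole ring and draw on the lone pair of the thiourea nitrogen. It reasoned that this would make C3-H3 markedly weaker than an ordinary benzylic bond. The forecaster argued that the electrophilic oxyl oxygen would gain polar stabilisation at the transition state, and that this would lower the barrier. The forecaster thought that aligning the lone pair and the ring with the breaking bond would work against this. It also expected the two partners to be well bound to each other, and that some of this binding would be lost at the saddle point. The forecaster judged that these effects would balance out at a single figure for the barrier.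

For the geometry, the forecaster reasoned that an exothermic step would have a somewhat early transition state. The forecaster pictured H3 lying between C3 and O6. C3-H3 should be stretched from its normal length, and H3-O6 should be long relative to a finished bond.

Now we want an energy on the board, and we note that gas-phase electronic energy is meant, measured from the two partners' complex. Behind both geometries and energies stands a neural network potential named OrbMol v2. The potential was trained to match ωB97M-V with def2-TZVPD. The electronic energies were corrected by a small network taught on similar steps at the potential's target DFT level.

How high is the climb? The computation shows a 19.4 kcal/mol barrier. The blind forecast of 11.0 kcal/mol for the barrier proved 8.4 kcal/mol too low. The barrier counts from a single arrangement and conformer of the partners, and a lower one may exist.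

Now the lengths. O6 is bonded to N4 on both sides of the drawing, and for that bond we write N4-O6 measuring 1.25 Å at the reactant end of the path, N4-O6 measuring 1.32 Å in the transition state and N4-O6 measuring 1.36 Å at the path's product end.

On the carbon side, the board takes C3-H3 measuring 1.09 Å at the path's reactant end and C3-H3 measuring 1.29 Å in the transition structure. The forecast of 1.27 Å for C3-H3 lay 0.02 Å too short.

On the oxygen side, we write H3-O6 measuring 0.99 Å at the path's product end and H3-O6 measuring 1.28 Å at the transition state. The guess of 1.24 Å for H3-O6 proved 0.04 Å too short. Zero-point energy is left out of the electronic energies, while a hydrogen moves in this step. A hydrogen bond that is not drawn joins the former H3 to a sulfur at the end.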